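`O=[N+]([O-])c1cccc([C:6]2=[CH:3][C@H:9]3O[C@@H:8]2[CH:5]=[CH:4]3)c1`

Start with what sits where on the drawing. C6 carries a benzene ring with a nitro group on it, placed meta, and C3 carries a single hydrogen. C6 and C3 share a double bond. The six carbons C3, C6, C8, C5, C4 and C9 make up one ring, and the oxygen bridges C8 and C9, the two bridgehead carbons. C8 is bonded to C6 and C5, C9 is bonded to C3 and C4, and C4 and C5 share the second double bond of the ring. The step as drawn is this: `O=[N+]([O-])c1cccc([C:6]2=[CH:3][C@H:9]3O[C@@H:8]2[CH:5]=[CH:4]3)c1>>O=[N+]([O-])c1cccc([C:6]#[CH:3])c1.o1[cH:9][cH:4][cH:5][cH:8]1`. As drawn, from left to right, this step is a retro-Diels-Alder loss of an alkyne from a 7-oxanorbornadiene to a furan.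

Two bonds break, C9-C3 and C8-C6. The alkyne leaves with the nitrophenyl ring on C6 and the hydrogen on C3, and the oxygen stays with C9, C4, C5 and C8 in the furan. In the drawing C6-C3 rises to a triple bond, C4-C5 drops to a single bond, and C9-C4 and C5-C8 each gain double-bond character. Those are the bonds a chemist reads off with a pencil; what a pencil leaves open is how the path runs.

Following bonds along a path takes a yardstick. Bond orders are Wiberg bond orders in the IAO basis. Energies take one too: the level is B3LYP-D3(BJ)/def2-SVP in the gas phase and the energies are given in electronic energy, unless something else is named; a barrier is counted from the minimum at the reactant end of the path.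

Do C9-C3 and C8-C6 go at once, or does one go first? Along the path C8-C6 changes before C9-C3. The path runs in one stage.

Now to the path itself. Look at C9 and C3, and at C8 and C6: at 50% of the stretch of the path in which the bonds change the electronic energy at B3LYP-D3(BJ)/def2-SVP in the gas phase is 34.7 kcal/mol above the minimum at the reactant end of the path, with C9-C3 at 1.88 Å (bond order 0.59), C8-C6 at 2.36 Å (0.32). How high is the top? The calculation gives a 34.9 kcal/mol barrier in electronic energy above the minimum at the reactant end of the path at B3LYP-D3(BJ)/def2-SVP in the gas phase. Beside it stands a 41.6 kcal/mol barrier in electronic energy above the minimum at the reactant end of the path at ωB97M-V/def2-TZVP//B3LYP-D3(BJ)/def2-SVP in the gas phase. Where does the transition state lie? The transition state comes at 54% of the stretch of the path in which the bonds change, and judged by how far the bond changes have come, the transition state is central. And which of C9-C3 and C8-C6 has come further there? At the transition state, C9-C3 is less advanced than C8-C6.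

Next, look again at the same two pairs of atoms, C9 with C3 and C8 with C6: at 98% of the stretch of the path in which the bonds change the electronic energy at B3LYP-D3(BJ)/def2-SVP in the gas phase is 19.7 kcal/mol above the minimum at the reactant end of the path, with C9-C3 at 2.52 Å (bond order 0.07), C8-C6 at 2.77 Å (0.04). At 98% of that stretch the path is not yet at its end: the energy there lies 14.3 kcal/mol above the minimum at the product end of the path. The whole step comes with a reaction energy of 5.4 kcal/mol in electronic energy between the minima at the two ends of the path at B3LYP-D3(BJ)/def2-SVP in the gas phase.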